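Study notes. Left side, `C[SiH:7](C)[CH2:3][C:1](C1CCC1)=[O:5]`: Si7 carries two methyl groups and one hydrogen, and its fourth bond goes to C3. C3 is a methylene carbon lying between Si7 and the carbonyl carbon C1. C1 holds O5 as its carbonyl oxygen and also bears a cyclobutyl group, and the ring carbon attached to C1 has one hydrogen. The reactant is a ketone with silicon on the carbon next to the carbonyl. Right side, `C[SiH:7](C)[O:5][C:1](C1CCC1)=[CH2:3]`: a silyl enol ether, with one molecule on each side and the same atoms on both. As drawn, from left to right, this step is a 1,3-shift of a silyl group from carbon to oxygen.

New on the product side is Si7-O5; gone is Si7-C3. C3-C1 rises to a double bond, and C1-O5 drops to a single bond. O5 now bridges Si7 and C1 through two single bonds. C3 is the terminal methylene end of the alkene, bonded to C1 and two hydrogens. C1 is the inner alkene carbon, with O5 and the cyclobutyl group as its substituents. Around Si7 the drawing now has one oxygen, two carbons and one hydrogen.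

The geometries come from B3LYP-D3(BJ)/def2-SVP and stay the same at both levels; reaction energies are differences between the reactant and the product, each at its lowest located minimum; the energies are electronic, in the gas phase. From B3LYP-D3(BJ)/def2-SVP to ωB97M-V/def2-TZVP this step's reaction energy goes from -7.6 kcal/mol to -9.5 kcal/mol: a shift of -1.9 kcal/mol. In this class, with 203 steps counted, the median shift is -1.8 kcal/mol and eight of ten fall between -2.6 kcal/mol and -0.4 kcal/mol; among those counted, this step lies inside that span. For a further step of this class, its reaction energy at B3LYP-D3(BJ)/def2-SVP less 1.8 kcal/mol stands for the one at ωB97M-V/def2-TZVP, with a margin of 1.4 kcal/mol, that span's farthest reach from its median; the margin tells how well the one level can stand in for the other in this class, not how accurate either is. Worked on this step, -7.6 kcal/mol less 1.8 kcal/mol makes -9.4 kcal/mol, where ωB97M-V/def2-TZVP gives -9.5 kcal/mol; the difference, 0.1 kcal/mol, is inside the margin.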